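Groups on the reacting atoms, straight from the drawing: `CC(=O)[CH:9]=[N+:2]=[N-:5].C[C:3]#[C:6]c1ccoc1>>CC(=O)[C@@H:9]1[N:2]=[N:5][C:6](c2ccoc2)=[C:3]1C`. C9 carries an acetyl group and one hydrogen, and it is bonded to N2, which is bonded to the end nitrogen N5. The other partner is an internal alkyne: C3 carries a methyl group and C6 carries a furan ring. C9-C3 and N5-C6 are the new bonds. C9-N2 drops to a single bond. C3-C6 is triple on the left and double on the right. The product holds a five-membered ring.

As drawn, from left to right, this step is a 1,3-dipolar cycloaddition of a diazo compound to an alkyne.

Now the forecaster's reasoning, for later comparison. The forecaster reasoned that the acetyl group would make the diazo carbon less nucleophilic. It thought this would raise the barrier. The forecaster argued that internal alkynes should react more slowly than terminal ones. The furan ring should spread the charge developing at C6 and still do little for the barrier. The alkyne was thought to be only weakly polarized, and the forecaster judged the frontier orbital match to be moderate.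

On the energy released, the forecaster reasoned that two pi bonds would be traded for two new sigma bonds. It expected the loss of conjugation between the acetyl group and the diazo carbon to temper the release slightly. Closing the small ring should temper it as well.

Time for energies: the level is ωB97M-V/def2-TZVP//B3LYP-D3(BJ)/def2-SVP in the gas phase, the energies are given in electronic energy and a barrier is counted from the separated molecules, unless something else is named. The calculation arrives at a barrier of 20.5 kcal/mol at ωB97M-V/def2-TZVP//B3LYP-D3(BJ)/def2-SVP in the gas phase, in electronic energy, above the separated molecules. The blind forecast of 22.0 kcal/mol for the barrier in electronic energy above the separated molecules at ωB97M-V/def2-TZVP//B3LYP-D3(BJ)/def2-SVP in the gas phase lies 1.5 kcal/mol over the calculated value and counts as a hit.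

Next, the starting point of the count. The two partners also form a complex, and the count can start there, which gives a barrier of 26.3 kcal/mol at ωB97M-V/def2-TZVP//B3LYP-D3(BJ)/def2-SVP in the gas phase, in electronic energy, above the complex of the two partners. Checking the gap between the two zeros: counted from the complex of the two partners the barrier in electronic energy at B3LYP-D3(BJ)/def2-SVP in the gas phase is 8.2 kcal/mol higher than counted from the separated molecules. The depth of the complex is no sharp number here: in a double-zeta basis close partners borrow each other's basis functions, and that lowers both the complex and the transition state by a few kcal/mol against the separated molecules.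

Now keep the structures and change the method. Keeping the structures of the saddle point and of the minima on both sides as B3LYP-D3(BJ)/def2-SVP gave them, the barrier in electronic energy above the separated molecules in the gas phase is 16.3 kcal/mol at B3LYP-D3(BJ)/def2-SVP, 18.5 kcal/mol at M06-2X/6-31G(d), 22.8 kcal/mol at M06-2X/def2-TZVP, 21.2 kcal/mol at ωB97X-D/6-311+G(d,p) and 20.5 kcal/mol at ωB97M-V/def2-TZVP. Set against the geometry's own level, in electronic energy in the gas phase, the change from B3LYP-D3(BJ)/def2-SVP to M06-2X/6-31G(d)//B3LYP-D3(BJ)/def2-SVP raises the barrier, counted from the separated molecules, by 2.2 kcal/mol. Same comparison again: in electronic energy in the gas phase, the change from B3LYP-D3(BJ)/def2-SVP to M06-2X/def2-TZVP//B3LYP-D3(BJ)/def2-SVP raises the barrier, counted from the separated molecules, by 6.5 kcal/mol. One more of these: in electronic energy in the gas phase, the change from B3LYP-D3(BJ)/def2-SVP to ωB97X-D/6-311+G(d,p)//B3LYP-D3(BJ)/def2-SVP raises the barrier, counted from the separated molecules, by 4.9 kcal/mol.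

Last, where the step leads. The path has a -38.4 kcal/mol reaction energy at B3LYP-D3(BJ)/def2-SVP in the gas phase, in electronic energy, between the minima at the two ends of the path. It also has a -43.4 kcal/mol reaction energy at ωB97M-V/def2-TZVP//B3LYP-D3(BJ)/def2-SVP in the gas phase, in electronic energy, between the minima at the two ends of the path. The step has a -49.3 kcal/mol reaction energy at ωB97M-V/def2-TZVP//B3LYP-D3(BJ)/def2-SVP in the gas phase, in electronic energy, between the separate, relaxed molecules of the two sides. The blind forecast of -48.0 kcal/mol for the reaction energy in electronic energy between the separate, relaxed molecules of the two sides at ωB97M-V/def2-TZVP//B3LYP-D3(BJ)/def2-SVP in the gas phase lies 1.3 kcal/mol over the calculated value and counts as a hit.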